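Bonds to make and break in `[H]/[N:2]=[N+:4](/[C-:5]=C)[C:7](=C)C=C>>[H]/[N:2]=[N:4]/[C:5](=C)[C:7](=C)C=C`: C5-C7 has to form, C7-N4 has to break. Sorted by what happens to the bonds, this step stands with steps that start from one molecule, from a public data set, recomputed at one level, in which likewise a carbon-carbon bond forms and a carbon-nitrogen bond breaks. The class takes in which changing bonds share an atom and leaves out all else in a structure; in size the members go up to 10 non-hydrogen atoms.

Reactant first, for my own later reference. It's a single open-chain molecule with eight non-hydrogen atoms, six carbons and two nitrogens, and it carries two formal charges. N4 is the plus end: a double bond to N2, single bonds to C5 and C7, three neighbours in all. N2 bears one hydrogen besides its bond to N4. C5 is the minus end, a carbon with no hydrogen on it, bonded to N4 and double-bonded to a methylene end. C7 has no hydrogen either: besides N4 it bears a methylene end through a double bond and a vinyl group through a single bond. C5 and C7 are the two carbons on N4, with no bond between them. C7 is the atom common to the two changing bonds: it starts out on N4 and ends up on C5. The product carries no formal charges, and what is new in it is the C5-C7 bond. N4 now bears N2 and C5; C5 bears N4, C7 and its methylene end; C7 bears C5, its methylene end and the vinyl group.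

The two barriers told here count from the minimum at the reactant end of the path; in this class one molecule passes through the saddle point; all at B3LYP-D3(BJ)/def2-SVP, geometries and harmonic frequencies too, as an ideal gas at 298.15 K and 1 atm. A Gibbs free energy of activation adds to the electronic barrier the changes in zero-point energy, thermal enthalpy and, times minus the temperature, entropy. For this step the calculation gives 32.3 kcal/mol in electronic energy and 30.1 kcal/mol in free energy: its correction is -2.2 kcal/mol. In the 135 steps counted for this class the median correction is -1.6 kcal/mol, four in five from -3.1 kcal/mol to -0.2 kcal/mol; this step's correction lies inside that range. Taking 1.6 kcal/mol off the electronic barrier of each of these steps gave the one in free energy to within 1.5 kcal/mol in at least four cases in five: the margin to keep. On this step the rule predicts 30.7 kcal/mol, the calculation finds 30.1 kcal/mol, 0.6 kcal/mol away, inside the margin.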